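`C=C[N:4]=[N+:6]=[N-:5].FC(F)(F)C[C:2]#[CH:3]>>C=C[n:4]1[n:6][n:5][cH:3][c:2]1CC(F)(F)F`

`C=C[N:4]=[N+:6]=[N-:5].c1coc(C[C:2]#[CH:3])n1>>C=C[n:4]1[n:6][n:5][cH:3][c:2]1Cc1ncco1`

One class holds both reactions shown: taken from left to right as drawn, either one is a 1,3-dipolar cycloaddition of an azide to an alkyne.

Same in both members: the left-hand side has two molecules, vinyl azide and a terminal alkyne. The azide has its chain of N4, N6 and N5, with the vinyl group on N4. In the alkyne, C3 carries a hydrogen and C2 carries a methylene carbon. The right-hand side of each member is one molecule with a five-membered ring of three nitrogens and two carbons. New on the right: N4-C2 forms and N5-C3 forms, and these close the ring. No connection between labelled atoms is gone outright. Drawn differently, though: C2-C3 is a triple bond on the left and a ring bond on the right, and N4-N6 and N6-N5 are each a double bond on the left and a ring bond on the right. Now the one change. The trifluoromethyl member has a trifluoromethyl group on that methylene carbon; the oxazol-2-yl member has an oxazole ring there, joined through the ring carbon between its oxygen and its nitrogen. On both sides the methylene carbon lies between the group and C2, so the group stands one atom removed from C2.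

Only the level changes; the reaction energies stay electronic and in the gas phase; the structures of reactants and products were optimised once, at B3LYP-D3(BJ)/def2-SVP, and both levels use them; either member's reaction energy is a difference between the separate, relaxed molecules of the two sides: right-hand side less left-hand side; two reaction energies within 1.0 kcal/mol of each other are too close to call; otherwise the more negative one is named as the lower.

The trifluoromethyl member has a reaction energy of -68.3 kcal/mol at M06-2X/def2-TZVP, the oxazol-2-yl member one of -70.0 kcal/mol; the difference comes to 1.7 kcal/mol, and the lower value belongs to the oxazol-2-yl member.

The reaction energies at ωB97M-V/def2-TZVP are -71.7 kcal/mol (the trifluoromethyl member) and -73.5 kcal/mol (the oxazol-2-yl member): the oxazol-2-yl member is lower in reaction energy by 1.8 kcal/mol.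

Subtracting the trifluoromethyl member's reaction energy from the oxazol-2-yl member's gives the energy of a formal exchange: the oxazol-2-yl member's reaction forwards, the trifluoromethyl member's backwards.

Between M06-2X/def2-TZVP and ωB97M-V/def2-TZVP the shifts in reaction energy are -3.4 kcal/mol for the trifluoromethyl member, -3.5 kcal/mol for the oxazol-2-yl member; that takes the difference from -1.7 kcal/mol to -1.8 kcal/mol: a change of 0.1 kcal/mol.

For 420 pairs from 327 reactions of the class, signs aside, the median is 3.4 kcal/mol for a reaction energy's shift and 0.2 kcal/mol for a difference's change, and 0.4 kcal/mol bounds the change in eight pairs out of ten; a lower member is named at M06-2X/def2-TZVP in 291 pairs; at ωB97M-V/def2-TZVP that member stays lower in 268, gives way in none, and the call is too close in 23; that count includes this pair.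

For a pair of the class that was not counted, the difference at ωB97M-V/def2-TZVP can be put equal to the one at M06-2X/def2-TZVP, a rule that is off by 0.4 kcal/mol or less eight times out of ten; the lower member stays the lower in 268 of 291 pairs that can be ranked; single reaction energies are shifted at least twice as much, 3.4 kcal/mol against 0.2 kcal/mol in the median; agreement between the two settings is counted; the accuracy of either level is a separate matter.

This pair: a change of 0.1 kcal/mol in the difference, within the 0.4 kcal/mol that covers eight pairs in ten; the oxazol-2-yl member stays the lower member, at M06-2X/def2-TZVP and at ωB97M-V/def2-TZVP.

How often such an estimate holds was counted on some computed cases of the class; for further cases it may hold less often.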